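How far along its path does the saddle point of the step `CN1[CH2:3][CH:7]=[C:6](c2ccc(Cl)cc2)[CH2:9]1>>Cn1[cH:3][cH:7][c:6](-c2ccc(Cl)cc2)[cH:9]1.[H][H]` lie, and where does that place the step among its like?

At the reactant end of the path, before any bond has started to change, the molecule is `CN1CC=C(c2ccc(Cl)cc2)C1`, a five-membered ring of one nitrogen and four carbons that holds one carbon-carbon double bond. The nitrogen carries a methyl group, and one of the doubly bonded ring carbons carries a chlorophenyl group, with the chlorine para to the bond that joins the two rings. The products are `Cn1ccc(-c2ccc(Cl)cc2)c1`, a pyrrole that bears the same methyl and chlorophenyl groups, and `[H][H]`, dihydrogen. As drawn, from left to right, this step is a loss of dihydrogen from a five-membered ring (a 1,4-elimination across the ring).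

Read with the labels, the ring runs from the nitrogen to C3, then C7, C6 and C9, and back to the nitrogen. C3 and C9 are the two methylene carbons, and each is bonded to the nitrogen. C7 and C6 are the two ends of the drawn double bond. C7 bears one hydrogen, and C6 bears the chlorophenyl group. Of the two hydrogens on C3, one is H3; of the two on C9, one is H9. C9 is bonded to C6, so the reacting carbon C9 stands next to the carbon with the chlorophenyl group. C3 is bonded to C7, so the reacting carbon C3 stands next to the carbon with the lone hydrogen.

Two bonds break in this step: H3-C3 and C9-H9. One bond forms: H3-H9, which joins the two leaving hydrogens into dihydrogen. The ring keeps all five of its atoms. Within it, C3-C7 rises to a double bond, C6-C9 rises to a double bond, and C7-C6 drops to a single bond. C3 and C9 each end with one hydrogen, C7 keeps its hydrogen, C6 keeps the chlorophenyl group, and the nitrogen keeps its methyl group.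

Counted from the minimum at the reactant end of the path, the energies are electronic, at B3LYP-D3(BJ)/def2-SVP in the gas phase; how far a bond has come is measured by the share made of its change in Wiberg bond order from end to end of the path. This step's barrier is 45.8 kcal/mol and its reaction energy +3.2 kcal/mol. The saddle point has H3-H9 at 1.12 Å (bond order 0.39), H3-C3 at 1.51 Å (bond order 0.47) and C9-H9 at 1.49 Å (bond order 0.49). 45%: so far, on the mean, the three forming and breaking bonds have come at the saddle point; over 128 steps of the class, computed alike, the median is 47%, and the middle eight tenths run from 45% to 55%: this step lies at the lower edge of that span, within a point of its end. Halved at the median of their reaction energies, +10.1 kcal/mol, these steps show a median of 45% at the saddle points of the less uphill half and of 48% in the other half: in this class the bonds have come less far at the saddle points of the less uphill steps; this step is of the less uphill half. Three classes computed alike, in the order of their median reaction energies, each with that median and with the median of how far the bonds have come at its saddle points: 120 steps of the kind an epoxidation of an alkene by a peracid (the Prilezhaev reaction): -52.6 kcal/mol, 28%; 54 steps of the kind a ring closure of an alpha-diazoimine to a 1,2,3-triazole: -22.4 kcal/mol, 20%; this step's own class, 128 steps: +10.1 kcal/mol, 47%. A next step of this step's class has 8 points to allow for around the class's median: eight of ten or more of its steps keep within that; less far the less uphill that next step is.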